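I start with what is drawn. The azide `C[N:2]=[N+:4]=[N-:6]` carries a methyl group on N2, then comes the central N4, then the terminal N6. The alkyne `[CH:1]#[C:7]B(OC)OC` has a lone hydrogen on C1 and a boron atom on C7, and that boron holds two methoxy groups. The product `COB(OC)[c:7]1[cH:1][n:2](C)[n:4][n:6]1` is a five-membered ring. I commit to the bond list. N2-C1 forms. N6-C7 forms. At the transition state the reacting atoms form a ring of five atoms.

Now, how high is the climb? The forecaster reasoned that the boron group would act as a mild acceptor on the alkyne. It reasoned that the two oxygens should partly quench the empty orbital on boron. The forecaster thought that this would polarise the triple bond and suit the given pairing of ends. It expected an alkyl azide with such an alkyne to be a sluggish pair all the same, and it expected the boron group to trim the climb only slightly. For the reaction energy, the forecaster reasoned that trading a triple bond and an azide for two new single bonds and a ring should release a great deal of energy. It thought that conjugation of the ring with boron would add a bit on top.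

I need a convention before any number: energies are given in electronic energy at ωB97M-V/def2-TZVP//B3LYP-D3(BJ)/def2-SVP in the gas phase, unless something else is named, and a barrier is counted from the complex of the two partners. For the saddle point the calculation finds a 22.1 kcal/mol barrier in electronic energy above the complex of the two partners at ωB97M-V/def2-TZVP//B3LYP-D3(BJ)/def2-SVP in the gas phase. On the height of that climb, the blind forecast of 24.0 kcal/mol for the barrier in electronic energy above the complex of the two partners at ωB97M-V/def2-TZVP//B3LYP-D3(BJ)/def2-SVP in the gas phase came out 1.9 kcal/mol too high, which counts as a hit. The far end of the path comes next. The blind forecast of -58.0 kcal/mol for the reaction energy in electronic energy between the minima at the two ends of the path at ωB97M-V/def2-TZVP//B3LYP-D3(BJ)/def2-SVP in the gas phase came out 9.9 kcal/mol too high.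

Same saddle point, other kinds of energy. I take them one at a time. Zero-point energy is the next layer: going from electronic energy to electronic energy with zero-point energy at B3LYP-D3(BJ)/def2-SVP in the gas phase moves the barrier, counted from the complex of the two partners, by 0.0 kcal/mol, which counts as about the same. Then enthalpy. The enthalpy of activation is the difference in heat content between saddle point and starting complex, thermal terms included. Here I get a 21.1 kcal/mol barrier in enthalpy above the complex of the two partners at ωB97M-V/def2-TZVP//B3LYP-D3(BJ)/def2-SVP in the gas phase. Then the harmonic free energy: going from electronic energy to free energy (harmonic, 1 atm) at B3LYP-D3(BJ)/def2-SVP in the gas phase raises the barrier, counted from the complex of the two partners, by 2.3 kcal/mol. One stop remains on my walk. The computed value there is a 23.5 kcal/mol barrier in free energy (low modes after Grimme, 1 M) above the complex of the two partners at ωB97M-V/def2-TZVP//B3LYP-D3(BJ)/def2-SVP in the gas phase.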